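The formyl member is `O=Cc1ccc(-[c:4]2[n:8][s:5][c:1](=O)[o:2]2)cc1>>O=Cc1ccc([C:4]#[N+:8][S-:5])cc1.O=[C:1]=[O:2]`, and the phenoxy member is `O=[c:1]1[o:2][c:4](-c2ccc(Oc3ccccc3)cc2)[n:8][s:5]1>>O=[C:1]=[O:2].c1ccc(Oc2ccc([C:4]#[N+:8][S-:5])cc2)cc1`.

As drawn, from left to right, either reaction is a loss of carbon dioxide from a 1,3,4-oxathiazol-2-one to a nitrile sulfide.

The single change between the two structures is one substituent on a benzene ring: the formyl member has a formyl group there, a carbon with a doubly bonded oxygen and a hydrogen, and the phenoxy member has a phenoxy group, an ether oxygen that links this ring to a second benzene ring. Each reactant otherwise consists of a five-membered heterocycle joined to that benzene ring. The heterocycle runs C4, N8, S5, C1, O2 and closes back on C4; C1 carries an exocyclic carbonyl oxygen, and C4 carries the benzene ring. The changed group stands para to the ring carbon bonded to C4, so it sits on no atom that gains or loses a bond and on no neighbour of such an atom. In both reactions two ring bonds break, C4-O2 and S5-C1, and the heterocycle opens into two fragments. C4-N8 rises to a triple bond, and C1-O2 rises to a double bond. One product, the same in both reactions, is carbon dioxide, built from C1, O2 and the carbonyl oxygen. The other product is a nitrile sulfide, which keeps the substituted benzene ring on C4 and has the atoms C4, N8 and S5 in a chain, drawn with a positive charge on N8 and a negative charge on S5.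

Which barrier is the lower is said only for gaps over 1.0 kcal/mol; either member's barrier starts from the reactant at its lowest located minimum; each structure is the one optimised in the gas phase, with the solvent model added by a single-point calculation; the numbers compared are electronic energies at B3LYP-D3(BJ)/def2-SVP. The formyl member comes to a barrier of 34.4 kcal/mol in the gas phase, the phenoxy member to one of 33.4 kcal/mol: the two lie 1.0 kcal/mol apart, too close to call. For the formyl member the barrier in a conductor-like polarizable continuum model of acetonitrile is 33.6 kcal/mol, for the phenoxy member it is 31.7 kcal/mol, a gap of 1.9 kcal/mol with the phenoxy member as the lower. With the change of medium the formyl member's barrier moves by -0.8 kcal/mol and the phenoxy member's by -1.7 kcal/mol; the phenoxy member's barrier less the formyl member's makes a gap of -1.0 kcal/mol before the change and of -1.9 kcal/mol after, a move of 0.9 kcal/mol. With 189 pairs of 157 reactions of this class counted, the median size of a barrier's move is 1.1 kcal/mol, that of a gap's move 0.5 kcal/mol; 1.3 kcal/mol or less is the move of eight gaps in ten; 73 of the pairs have a gap that is called in the gas phase: in the conductor-like model of acetonitrile the order is kept in 51 of these, turned round in none and too close to call in 22; the count takes in this pair too. As for a further pair of this class, the gap in the gas phase stands for the gap in the conductor-like model of acetonitrile, give or take 1.3 kcal/mol in eight cases of ten; against a gap's 0.5 kcal/mol, a barrier's own median move is 1.1 kcal/mol: twice as much or more; these numbers are on the change of medium alone, not on how true the continuum model is. Worked on this pair: a move of 0.9 kcal/mol, within the allowance of 1.3 kcal/mol; in the gas phase the two are too close to call; in the conductor-like model of acetonitrile the phenoxy member has the lower barrier.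

How often such an estimate holds was counted on some computed cases of the class; for further cases it may hold less often.

B3LYP-D3(BJ)/def2-SVP puts the gas-phase barriers too low: on the same geometries ωB97M-V/def2-TZVP gives 42.5 kcal/mol for the formyl member and 40.4 kcal/mol for the phenoxy member. By those values the phenoxy member has the lower barrier.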